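Two bonds have to be made in `CN(C)C(=O)[C:9]#[N+:4][N-:2]C.C/[CH:3]=[N:6]/C>>CN(C)C(=O)[C:9]1=[N:4][N:2](C)[C@@H:3](C)[N:6]1C`: C9-N6 and N2-C3. No bond breaks outright. C9-N4, drawn triple on the left, is drawn double in the product, and N6-C3 drops to a single bond. As drawn, from left to right, this step is a 1,3-dipolar cycloaddition of a nitrile imine to an imine. Partner A is `C[N-:2][N+:4]#[C:9]C(=O)N(C)C`, which bears N2, N4 and C9, and partner B is `C/[CH:3]=[N:6]/C`, which bears C3 and N6. N4 stands in the middle of the chain N2, N4, C9 and carries no substituent. C9 and N2 are the ends of that chain, and C3 and N6 are the ends of the double bond, so C9 meets N6 and N2 meets C3. C9 carries the dimethylamide group; N2, N6 and C3 each carry a methyl group, and C3 also keeps one hydrogen. The product holds a ring of five atoms.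

Does an intermediate stand between the partners and the ring? In the calculation, the path has a single stage. How close are the reacting atoms at the saddle point? The optimised structure has them in a ring of five atoms, with lengths of 2.14 Å for C9-N6 and 2.34 Å for N2-C3 at the transition state. The finished ring has a C9-N6 distance of 1.40 Å at the product end of the path and an N2-C3 distance of 1.47 Å. How far has each new bond come? By bond order is meant the Wiberg bond order in the IAO basis, by charge the IAO charge, at B3LYP-D3(BJ)/def2-SVP. C9-N6 has made 26% of its change in bond order at the transition state, and N2-C3 has made 21% of its change in bond order. The drawn bonds of the partners stand at C9-N4 with a bond order of 2.01, N6-C3 with a bond order of 1.68 and N2-N4 with a bond order of 1.44. Where on the path does this structure lie? The saddle point is early. Which partner gives electrons? Partner B has given up 0.03 e of charge at the transition state, and partner A has taken up 0.03 e of charge at the transition state.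

How high is the climb? What follows is electronic energy at B3LYP-D3(BJ)/def2-TZVP on geometries from B3LYP-D3(BJ)/def2-SVP in the gas phase, with each barrier counted from the complex of the two partners, wherever nothing else is named. The calculation gives a barrier that comes to 13.5 kcal/mol in electronic energy above the complex of the two partners at B3LYP-D3(BJ)/def2-TZVP//B3LYP-D3(BJ)/def2-SVP in the gas phase. What does it cost to bend each partner into shape? The electronic distortion energy of partner B at B3LYP-D3(BJ)/def2-SVP in the gas phase, 4.4 kcal/mol, is smaller than that of partner A, 15.1 kcal/mol. Where does the step end? The computed result for the whole step is a reaction energy that comes to -42.7 kcal/mol in electronic energy between the minima at the two ends of the path at B3LYP-D3(BJ)/def2-TZVP//B3LYP-D3(BJ)/def2-SVP in the gas phase. On the same geometries the more reliable ωB97M-V/def2-TZVP gives this step a reaction energy of -55.5 kcal/mol.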